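The ring of atoms in which the bonds change is the place to begin, and the reaction as drawn gives its members: `[CH:9]#[N+:8][NH-:4].CN(C)C(=O)[C:2](C)=[CH2:6]>>CN(C)C(=O)[C@:2]1(C)[CH:9]=[N:8][NH:4][CH2:6]1`. At the saddle point the reacting atoms form a ring of five atoms, in the sequence C9, N8, N4, C6, C2 and back to C9, and the amide carbonyl group is s-trans to the reacting C2-C6 double bond.

What does each partner bring to that ring? One partner is an open chain of three atoms. C9 carries one hydrogen and a triple bond to N8, N8 bears a formal positive charge, and N4 carries one hydrogen and a formal negative charge. The other partner brings a carbon-carbon double bond between C2 and C6. C6 is a methylene end with two hydrogens, and C2 carries a methyl group and the dimethylamide group.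

Which ends meet? The chain ends in C9 and N4, the double bond in C2 and C6, and the product as drawn pairs them one way. C9 is joined to C2, the carbon with the two substituents, and N4 is joined to the methylene end C6. Two bonds form, then, and each joins one partner to the other.

What stands at the end of the step? The product as drawn is a five-membered ring with two neighbouring nitrogens, N8 and N4. C9 keeps its hydrogen and stands in a double bond to N8, N4 keeps its hydrogen, and the formal charges of the chain are gone. C2 is now a ring carbon with four carbon neighbours, and the drawing gives it a defined configuration.

Does the dimethylamide group enter the ring? It stays on C2 as a substituent, as does the methyl group, and none of its bonds stands among those that change.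

No structure was relaxed in a solvent: each number there rests on single points at the gas-phase geometries and is set against the gas phase; energies are electronic, at B3LYP-D3(BJ)/def2-SVP, the barrier counted from the complex of the two partners; 0.5 kcal/mol or less counts as about the same. The calculation gives the step a barrier of 13.6 kcal/mol in the gas phase.

With the conductor-like model, acetonitrile leaves the barrier unchanged to the tenth of a kcal/mol; toluene leaves it unchanged to the tenth of a kcal/mol: both count as about the same as in the gas phase. With SMD, acetonitrile lowers the barrier by 0.2 kcal/mol; toluene lowers it by 0.4 kcal/mol: both count as about the same as in the gas phase. The conductor-like model and SMD lie within 0.5 kcal/mol of each other in the barrier, for each solvent.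

Charges are IAO charges. The labelled atoms are C9, N8 and N4 of the three-atom chain and C2 and C6 of the double bond as drawn: C9-C2 and N4-C6 are the new bonds, C9-N8 drops to a double bond and C2-C6 drops to a single bond. Signs aside, the labelled atoms bear 0.19 e less charge at the transition state than at the reactant end of the path. Take 100 steps computed alike whose labelled atoms bear over 0.10 e less charge, signs aside, at the transition state: acetonitrile in the conductor-like model lowers the barrier in 31 of them, leaves it about the same in 36 and raises it in 33; this step is among the 36 with about the same barrier; in SMD acetonitrile leaves this step's barrier about the same.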